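Three bonds are at stake in `Brc1ccc[c:8]([N:3]=[N+:1]=[N-:5])[n:2]1>>Brc1ccc[c:8]2[n:3][n:1][n:5][n:2]12`: N2-N5 has to be made, and C8-N3 and N1-N5 have to change their order, while no bond has to be broken. The left side is a six-membered ring of five carbons and one nitrogen that carries bromine on one carbon next to the ring nitrogen N2 and an azide chain on the other, C8. The chain runs from C8 through N3 and the central N1 to the terminal N5, and as drawn N1 bears a formal plus charge and N5 a formal minus charge. N2 is the only nitrogen of the six-membered ring, and it is joined to C8, the carbon that holds the chain. Counted along the atoms, N5, N1, N3, C8 and N2 make an open row of five, so a link between the two ends of that row closes a five-membered ring. That link is N2-N5, the one new bond of the step. The new ring is a tetrazole, with four nitrogens and one carbon, and it shares the atoms N2 and C8 with the six-membered ring. N2 then has three ring bonds where it had two, and it stands at the fusion of the two rings. C8-N3, drawn single in the azide, gains double-bond character in the tetrazole. N1-N5, drawn double in the azide, becomes a ring bond of the tetrazole. The product as drawn carries no formal charges. Bromine stays on its carbon, now the neighbour of the fusion nitrogen N2, and no atom enters or leaves, so the product is an isomer of the reactant. How high is the barrier to this ring closure? Energies are electronic, at B3LYP-D3(BJ)/def2-SVP; the barrier is counted from the minimum at the reactant end of the path; each number in a solvent rests on single points at the gas-phase geometries and is set against the gas phase; 0.5 kcal/mol or less counts as about the same. The calculation gives the ring closure a barrier of 22.7 kcal/mol in the gas phase. Acetonitrile lowers the barrier by 1.1 kcal/mol in the conductor-like model and lowers it by 1.8 kcal/mol in SMD. Toluene lowers the barrier by 0.5 kcal/mol in the conductor-like model and lowers it by 1.1 kcal/mol in SMD: the first counts as about the same as in the gas phase. In the conductor-like model the barrier comes out 0.6 kcal/mol lower in acetonitrile than in toluene. Charges are IAO charges. The labelled atoms are the ring nitrogen N2, the ring carbon C8 that holds the azide, and the three azide nitrogens N3, N1 and N5; among them N2-N5 forms, and C8-N3 and N1-N5 change their order. Signs aside, the labelled atoms bear 0.39 e less charge at the transition state than at the reactant end of the path. In every 100 steps computed alike whose labelled atoms bear over 0.10 e less charge, signs aside, at the transition state, acetonitrile in the conductor-like model lowers the barrier in 31, raises it in 33 and leaves it about the same in 36: this step belongs to the 31 with the lower barrier; in SMD acetonitrile lowers this step's barrier.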